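The diene `[CH2:9]=[CH:6][C:3](=[CH2:4])Cl` carries a chlorine atom on the inner carbon C3, and its two methylene ends are C4 and C9. In the partner `O=C/[CH:8]=[CH:1]/c1ccco1` the alkene carbon C8 sits next to the aldehyde group, while C1 bears the furyl ring. Read from the drawn structures, C9-C8 forms and C4-C1 forms, so a ring of six carbons closes. C6-C3 rises to a double bond, whereas C9-C6, C3-C4 and C8-C1 each drop to a single bond. At the saddle point the reacting atoms form a ring of six atoms, in the exo arrangement, with the aldehyde carbonyl group s-cis to the reacting C8-C1 double bond.

The forecaster reasoned that the aldehyde makes the alkene a fair acceptor while the furyl ring pushes density back. It thought the exo arrangement would add to the climb that is usual for enals of this kind. For the reaction energy the forecaster reasoned that two pi bonds are traded for two sigma bonds, and it expected the lost conjugation of the alkene with aldehyde and furan to trim the release.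

As a convention, energies are given in electronic energy at ωB97M-V/def2-TZVP//B3LYP-D3(BJ)/def2-SVP in the gas phase, unless something else is named, and a barrier is counted from the separated molecules. The calculation finds an 18.4 kcal/mol barrier in electronic energy above the separated molecules at ωB97M-V/def2-TZVP//B3LYP-D3(BJ)/def2-SVP in the gas phase. On this height, the blind forecast of 21.0 kcal/mol for the barrier in electronic energy above the separated molecules at ωB97M-V/def2-TZVP//B3LYP-D3(BJ)/def2-SVP in the gas phase came out 2.6 kcal/mol too high. The product side lies at a reaction energy of -41.9 kcal/mol in electronic energy between the separate, relaxed molecules of the two sides at ωB97M-V/def2-TZVP//B3LYP-D3(BJ)/def2-SVP in the gas phase. The blind forecast of -33.0 kcal/mol for the reaction energy in electronic energy between the separate, relaxed molecules of the two sides at ωB97M-V/def2-TZVP//B3LYP-D3(BJ)/def2-SVP in the gas phase came out 8.9 kcal/mol too high.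

The same saddle point can be quoted in other kinds of energy. For the vibrational ground level, going from electronic energy to electronic energy with zero-point energy at B3LYP-D3(BJ)/def2-SVP in the gas phase raises the barrier, counted from the separated molecules, by 1.6 kcal/mol. One step on, going from electronic energy to enthalpy at B3LYP-D3(BJ)/def2-SVP in the gas phase moves the barrier, counted from the separated molecules, by 0.9 kcal/mol, which counts as about the same. The free energy of activation is the difference in free energy between the saddle point and the chosen starting point, thermal and entropic terms included. With these terms the computed value is a 34.3 kcal/mol barrier in free energy (low modes after Grimme, 1 atm) above the separated molecules at ωB97M-V/def2-TZVP//B3LYP-D3(BJ)/def2-SVP in the gas phase. Changing the standard state leads to a 32.4 kcal/mol barrier in free energy (low modes after Grimme, 1 M) above the separated molecules at ωB97M-V/def2-TZVP//B3LYP-D3(BJ)/def2-SVP in the gas phase.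

The starting point of the count remains. The two partners can form a complex, and from there the optimised structures yield a 20.2 kcal/mol barrier in electronic energy above the complex of the two partners at ωB97M-V/def2-TZVP//B3LYP-D3(BJ)/def2-SVP in the gas phase.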